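`Br[c:9]1[n:11][n:2][cH:8][n:6][n:1]1.C[C:5]#[CH:4]>>C[C:5]1=[CH:4][C@H:8]2[N:2]=[N:11][C@:9]1(Br)[N:1]=[N:6]2`

`COC(=O)C[c:9]1[n:11][n:2][cH:8][n:6][n:1]1.C[C:5]#[CH:4]>>COC(=O)C[C@:9]12[N:11]=[N:2][C@H:8]([N:6]=[N:1]1)[CH:4]=[C:5]2C`

Read from left to right, both reactions drawn here are of one class: each is a Diels-Alder reaction of an azine with an alkyne.

One change separates the two drawings: the group on C9, a bromine atom in the bromo member and a (methoxycarbonyl)methyl group, joined through its methylene carbon, in the (methoxycarbonyl)methyl member. Everything else is shared. The azine in each is a tetrazine, a six-membered ring running C9, N11, N2, C8, N6, N1, with four nitrogens, two carbons and a hydrogen on C8. The alkyne in both is propyne: C5 carries the methyl group and C4 carries a hydrogen. Two bonds form, C9-C5 and C8-C4, and the drawing shows none breaking. In the ring, C9-N1, C9-N11, N6-C8 and N2-C8 each drop to a single bond, while N1-N6 and N11-N2 each rise to a double bond. C5-C4, triple in propyne, drops to a double bond. The changed group sits directly on C9, an atom that gains a bond. Each product is a bicycle with C9 and C8 as bridgeheads, linked by three two-atom bridges: N11-N2, N1-N6 and C5-C4, all drawn double. C9 keeps the changed group there, and C8 keeps its hydrogen.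

Two barriers that lie 1.0 kcal/mol or less apart count as too close to call; the geometries come from B3LYP-D3(BJ)/def2-SVP for both kinds of energy, the harmonic frequencies from the same level; the level and the medium stay the same throughout: B3LYP-D3(BJ)/def2-SVP, in the gas phase; for either member a barrier is the height above the separated molecules; 298.15 K and 1 atm, ideal gas, are the conditions of the free energies; the free energy, unlike the electronic energy, counts that two separate molecules give up free motion to reach one saddle point.

In electronic energy the calculation gives 13.3 kcal/mol for the bromo member and 13.1 kcal/mol for the (methoxycarbonyl)methyl member; at 0.2 kcal/mol apart the two are too close to call.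

The barriers in free energy are 25.9 kcal/mol for the bromo member and 28.1 kcal/mol for the (methoxycarbonyl)methyl member; between the two lies a gap of 2.2 kcal/mol, the bromo member being the lower.

Between electronic energy and free energy the two barriers move by +12.6 kcal/mol (the bromo member) and +15.0 kcal/mol (the (methoxycarbonyl)methyl member); taken as the (methoxycarbonyl)methyl member's barrier less the bromo member's, the gap is -0.2 kcal/mol in electronic energy and +2.2 kcal/mol in free energy, a move of 2.4 kcal/mol.

With 50 pairs of 50 reactions of this class counted, barriers move by 13.6 kcal/mol in the median, gaps by 1.3 kcal/mol, each taken without its sign; in eight of ten pairs the gap moves by 1.7 kcal/mol at most; of the 22 pairs whose gap is called in electronic energy, the order in free energy is the same in 13, the reverse in none and too close to call in 9; this pair is among those counted.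

If a further pair of this class is in question, the gap in free energy is usually found within 1.7 kcal/mol of the gap in electronic energy; the barriers themselves move at least twice as far: 13.6 kcal/mol in the median against 1.3 kcal/mol; what is counted is what the change of the kind of energy does to a pair's gap, not the error of the harmonic treatment.

For this pair the gap's move is 2.4 kcal/mol: beyond the 1.7 kcal/mol that covers eight cases of ten; and an order that cannot be called in electronic energy is called in free energy: the lower barrier is the bromo member's.

How often such an estimate holds was counted on some computed cases of the class; for further cases it may hold less often.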